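`CC[C:9](=[O:8])/[C:4](C(F)F)=[C:1](/C)[O:5][SiH:3](C)C>>CC/[C:9]([O:8][SiH:3](C)C)=[C:4](\C(F)F)[C:1](C)=[O:5]`

`CC[C:9](=[O:8])/[C:4](C(F)(F)F)=[C:1](/C)[O:5][SiH:3](C)C>>CC/[C:9]([O:8][SiH:3](C)C)=[C:4](\C(F)(F)F)[C:1](C)=[O:5]`

The two reactions drawn here belong to one class: read from left to right, each is a 1,5-shift of a silyl group between the two oxygens of a silyl enol ether of a 1,3-dicarbonyl compound.

Same in both, the difluoromethyl member and the trifluoromethyl member: the chain that carries the reacting atoms. Each reactant has an ethyl ketone at one end, with C9 as the carbonyl carbon and O8 as its oxygen. C9 is bonded to C4, and C4 is joined by a double bond to C1. C1 carries a methyl group and O5. O5 is bonded to Si3, the silicon of a dimethylsilyl group that also has its own hydrogen.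

Bond changes as drawn, for both: O8-Si3 forms and O5-Si3 breaks, so the silyl group passes from one oxygen to the other. In the same step C9-C4 rises to a double bond, C1-O5 rises to a double bond, O8-C9 drops to a single bond and C4-C1 drops to a single bond.

The one changed group sits on C4: difluoromethyl in the difluoromethyl member, trifluoromethyl in the trifluoromethyl member. On that group's carbon, the swap is a hydrogen for a fluorine. C4 is the middle carbon of the chain, directly bonded to C1 and C9, each of which bears one of the two oxygens. The group is attached to neither oxygen nor to silicon, and it stays on C4 throughout.

Each product has the silyl group on O8, with C9 still bearing the ethyl group, and C1 is now the carbonyl carbon of a methyl ketone attached to C4.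

Every barrier below is an electronic energy in the gas phase; either member's barrier starts from the reactant at its lowest located minimum; no structure is optimised anew for either level: the geometries are those of B3LYP-D3(BJ)/def2-SVP; a gap is called only where it is larger than 1.0 kcal/mol.

At B3LYP-D3(BJ)/def2-SVP the barrier is 5.7 kcal/mol for the difluoromethyl member and 5.4 kcal/mol for the trifluoromethyl member; with 0.3 kcal/mol between the two, the barriers are too close to call.

The difluoromethyl member comes to a barrier of 7.9 kcal/mol at B3LYP-D3(BJ)/def2-TZVP, the trifluoromethyl member to one of 5.8 kcal/mol; between the two lies a gap of 2.1 kcal/mol, the trifluoromethyl member being the lower.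

The difluoromethyl member's barrier moves by +2.2 kcal/mol from B3LYP-D3(BJ)/def2-SVP to B3LYP-D3(BJ)/def2-TZVP, the trifluoromethyl member's by +0.4 kcal/mol; the gap between the two, counted as the trifluoromethyl member's barrier less the difluoromethyl member's, changes from -0.3 kcal/mol to -2.1 kcal/mol, by 1.8 kcal/mol.

For the 42 pairs counted in this class, which 51 reactions make up, a barrier's move has a median size of 0.6 kcal/mol, a gap's move one of 0.4 kcal/mol, and eight of ten gaps move by no more than 0.9 kcal/mol; 16 of the pairs have a gap that is called at B3LYP-D3(BJ)/def2-SVP: at B3LYP-D3(BJ)/def2-TZVP the order is kept in 14 of these, turned round in none and too close to call in 2; this pair is among those counted.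

When a further pair of the class is taken up, the gap at B3LYP-D3(BJ)/def2-SVP stands for the gap at B3LYP-D3(BJ)/def2-TZVP, give or take 0.9 kcal/mol in eight cases of ten; the barriers themselves move somewhat further: 0.6 kcal/mol in the median against 0.4 kcal/mol, less than twice as far; the 0.9 kcal/mol comes from the spread of the gaps' moves and says nothing of the error of either level.

This pair's own move of the gap, 1.8 kcal/mol, lies beyond the 0.9 kcal/mol that covers eight cases of ten; at B3LYP-D3(BJ)/def2-SVP the two are too close to call; at B3LYP-D3(BJ)/def2-TZVP the trifluoromethyl member has the lower barrier.

How often such an estimate holds was counted on some computed cases of the class; for further cases it may hold less often.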